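Notes on this hydrogen shift, `C=C/[CH:1]=[CH:6]\[CH:4]=[CH:5]/[CH2:7]C(N)=O>>C=C[CH2:1]/[CH:6]=[CH:4]\[CH:5]=[CH:7]\C(N)=O`. Starting from the drawing of `C=C/[CH:1]=[CH:6]\[CH:4]=[CH:5]/[CH2:7]C(N)=O`: C7 is a methylene carbon carrying the primary amide group, and C1, at the other end of the chain, carries a vinyl group. C6, C4 and C5 stand between them, with double bonds C1-C6 and C4-C5. H7 starts on C7 and ends on C1 in `C=C[CH2:1]/[CH:6]=[CH:4]\[CH:5]=[CH:7]\C(N)=O`, where C1 is the methylene carbon next to the vinyl group.

So one bond breaks and one forms: C7-H7 breaks and H7-C1 forms. C7-C5 rises to a double bond, as does C4-C6. C5-C4 and C6-C1 each drop to a single bond. The amide group now sits on a carbon of a double bond.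

The saddle point has the amide carbonyl group s-cis to the forming C7-C5 double bond. It and the minima on both sides were optimised at B3LYP-D3(BJ)/def2-SVP, and every other level here is a single point on those geometries. What is open: how high is the barrier for carrying H7 from C7 to C1? How far does that number differ at ωB97X-D/def2-SVP and at ωB97X-D/6-311+G(d,p)? And what energy separates the two sides?

For everything below, barriers are counted from the reactant at its lowest located minimum; unless something else is named they are given in electronic energy, in the gas phase, at B3LYP-D3(BJ)/def2-SVP.

Shifts come before barriers. Take the level that keeps the basis set of the geometry's own level and changes the functional. Set against B3LYP-D3(BJ)/def2-SVP, ωB97X-D/def2-SVP//B3LYP-D3(BJ)/def2-SVP moves the barrier, counted from the reactant at its lowest located minimum, by 1.0 kcal/mol, which counts as about the same, both in electronic energy in the gas phase. The remaining level keeps that new functional and changes the basis set as well. Set against B3LYP-D3(BJ)/def2-SVP, ωB97X-D/6-311+G(d,p)//B3LYP-D3(BJ)/def2-SVP raises the barrier, counted from the reactant at its lowest located minimum, by 2.6 kcal/mol, both in electronic energy in the gas phase.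

Now the barriers themselves, in that same order of levels. The geometry's own level gives a barrier in electronic energy above the reactant at its lowest located minimum at B3LYP-D3(BJ)/def2-SVP in the gas phase that comes to 37.6 kcal/mol. The next level gives a barrier in electronic energy above the reactant at its lowest located minimum at ωB97X-D/def2-SVP//B3LYP-D3(BJ)/def2-SVP in the gas phase that comes to 38.6 kcal/mol. For the remaining level, the calculation has a barrier in electronic energy above the reactant at its lowest located minimum at ωB97X-D/6-311+G(d,p)//B3LYP-D3(BJ)/def2-SVP in the gas phase that comes to 40.2 kcal/mol.

Now the whole step, from reactant to product. The geometry's own level gives a reaction energy of 3.3 kcal/mol in electronic energy between the separate, relaxed molecules of the two sides at B3LYP-D3(BJ)/def2-SVP in the gas phase. The next level has a reaction energy of 2.5 kcal/mol in electronic energy between the separate, relaxed molecules of the two sides at ωB97X-D/def2-SVP//B3LYP-D3(BJ)/def2-SVP in the gas phase. The remaining level has a reaction energy of 2.7 kcal/mol in electronic energy between the separate, relaxed molecules of the two sides at ωB97X-D/6-311+G(d,p)//B3LYP-D3(BJ)/def2-SVP in the gas phase.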